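`[Pd:5]([C@@H:6]([CH2:4]c1c(=O)[nH]c(=O)n(c1)[C@H]1C[C@@H]([C@@H](C(OC)=O)O1)O)C(=O)OC)(<-[C:3]1N(C=CN1C(C)C)C(C)C)[Cl:2]`

A: The organic partner is an alkyl group held to Pd5 through C6, which carries a methyl ester, while the neighbouring C4 carries a uracil ring.

B: That uracil bears on nitrogen a five-membered ring with an oxygen in it, a hydroxyl and another methyl ester. Here is the step: `[Pd:5]([C@@H:6]([CH2:4]c1c(=O)[nH]c(=O)n(c1)[C@H]1C[C@@H]([C@@H](C(OC)=O)O1)O)C(=O)OC)(<-[C:3]1N(C=CN1C(C)C)C(C)C)[Cl:2]>>[PdH:5]<-1(<-[C:3]2N(C=CN2C(C)C)C(C)C)(<-[CH:6](=[CH:4]1c1cn(c(=O)[nH]c1=O)[C@H]1C[C@@H]([C@H](O1)C(OC)=O)O)C(=O)OC)[Cl:2]`. OrbMol v2 (a neural network potential) provided energies and coordinates.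

A: What else sits on the metal?

B: At the start Pd5 carries a diisopropyl imidazolylidene carbene and chloride.

A: How do I read the marks on the ligands?

B: An arrow shows a ligand atom that lends electrons to the metal, and neighbouring carbons with arrows are held side-on as one unit.

A: Which bonds are involved?

B: What happens here is a beta-hydride elimination at palladium. As drawn, Pd5-H4 forms, and C4-H4 breaks; C4 joins Pd5 as part of the bound alkene. The drawing leaves it out, but at the start H4 and C4 are already held by Pd5, an agostic contact.

A: Where do the groups stand?

B: At the start C6 stands across Pd5 from C3, at the end the former H4 from Cl2, and no rearranged form was computed. The bound alkene ends with its two groups on opposite sides of the double bond.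

A: What did the forecaster make of the step?

B: A blind forecaster saw the drawing, the kind of step and a note on the starting form, and no number. It took the start for an agostic alkyl with H4 in the site opposite chloride and C4-H4 already stretched, and it reasoned that a small rotation and a slide of H4 onto the metal left little to reorganise, so the barrier had to be small. It saw C6 opposite the strongly donating carbene, a competition that weakened Pd5-C6 and favoured turning C6 into part of a weaker olefin donor, with the ester helping back-donation from the metal. It judged chloride opposite the new hydride a comfortable arrangement for a strong Pd5-H4 bond. Against this it weighed a real carbon-hydrogen bond and a metal-alkyl bond traded for a metal hydride and a pi bond, with the agostic hold lost, and it put the product slightly uphill. With the product close in energy it placed the saddle somewhat late, with Pd5-H4 almost formed and C4-H4 well stretched.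

A: What did the calculation find?

B: OrbMol v2 aims to copy ωB97M-V/def2-TZVPD, and a small network taught at that level on similar steps corrected the electronic energies. Zero-point energy is missing from the electronic energies, while a hydrogen moves in this step. The zero is the starting form, with gas-phase electronic energy. The path crosses a 2.6 kcal/mol barrier. The path was followed from one initial conformer. On the barrier the forecaster offered 5.0 kcal/mol, which is 2.4 kcal/mol too high. The step ends 1.2 kcal/mol below its start. The forecast of 3.0 kcal/mol for the end minus the start proved 4.2 kcal/mol too high. In one direction, forward or back, the barrier lies near the method's error.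

A: And the moving hydrogen?

B: Pd5-H4 is 1.56 Å in the transition state and 1.54 Å in the product form. For Pd5-H4 in the transition structure the guess came to 1.60 Å, 0.04 Å too long. C4-H4 runs from 1.21 Å in the reactant form to 1.67 Å at the saddle point. On C4-H4 in the transition state the forecaster said 1.47 Å, which is 0.20 Å too short.

A: What about the remaining bonds?

B: In the reactant form Pd5-C4 is 2.29 Å, at the transition state 2.23 Å. Pd5-C6 is 2.04 Å in the reactant form, 2.13 Å in the transition structure and 2.24 Å in the product form. C6-C4 is 1.48 Å in the reactant form, 1.41 Å at the saddle point and 1.37 Å in the product form. Pd5-C3 runs from 2.06 Å in the reactant form to 2.03 Å at the saddle point and to 1.98 Å in the product form. In the reactant form Pd5-Cl2 is 2.32 Å, at the saddle point 2.37 Å, in the product form 2.42 Å.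

A: What lies outside this step?

B: Only this step of the cycle was computed.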